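The forecaster had only the drawing to go on: the reactant `C/[N:7]=[N:8]/[CH2:2][C:9](N)=O`, the product `C=NN(C)C(N)=O`, and the list of bonds that change. It had no geometry of the saddle point and no energy of any kind.

The drawing itself says this. The carbamoyl carbon C9 sits on the methylene carbon C2, which is bonded to N8, and N8 is doubly bonded to N7, the nitrogen that carries the methyl group. In the product C9 is attached to N7. Along the way C2-C9 breaks and C9-N7 forms, while N8-N7 drops to a single bond and C2-N8 rises to a double bond. The four atoms C2, N8, N7 and C9 make up the ring through which the group has to pass.

The forecaster reasoned that the lone pair on N7 could attack the carbonyl carbon while the bond to C2 loosened. It reasoned that a small ring of reacting atoms should be costly to reach. The forecaster argued that a carbon-carbon single bond would be hard to break and that an azo nitrogen would be only a middling nucleophile. The forecaster thought that the carbonyl group should ease the shift compared with a plain alkyl group, and from all this it guessed its barrier. The forecaster judged that two partial bonds at C9 would keep the saddle point in the middle of the path. It expected both bonds to C9 to be stretched there, with the new bond to nitrogen the shorter of the two.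

Now to the optimised saddle point, starting with the geometry. The new bond ends up with a C9-N7 distance of 1.41 Å at the product end of the path, and on the way there the calculation finds a C9-N7 distance of 1.64 Å at the transition state. The forecast of 1.95 Å for C9-N7 was 0.31 Å too long. The old bond starts with a C2-C9 distance of 1.54 Å at the reactant end of the path and shows a C2-C9 distance of 1.98 Å at the transition state. For this second distance, the forecast of 2.05 Å for C2-C9 was 0.07 Å too long, which counts as a hit.

How far along is the exchange at that point? A word on definitions: charges are IAO charges and bond orders are Wiberg bond orders in the IAO basis, at B3LYP-D3(BJ)/def2-SVP. By that measure C9-N7 stands at 62% of its change in bond order at the transition state, and C2-C9 stands at 47% of its change in bond order. The average comes next: the two forming and breaking bonds have made 55% of their change in bond order on average. Where the saddle point lies on the path: the blind forecast that the transition state would be central holds: the transition state is central.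

That leaves the height of the climb. As a convention, energies are given in electronic energy at M06-2X/def2-TZVP//B3LYP-D3(BJ)/def2-SVP in the gas phase, unless something else is named, and a barrier is counted from the minimum at the reactant end of the path. Across the three methods, the barrier in electronic energy above the minimum at the reactant end of the path in the gas phase, always with the saddle point and the minima on both sides as optimised at B3LYP-D3(BJ)/def2-SVP, comes to 56.9 kcal/mol at B3LYP-D3(BJ)/def2-SVP, 57.7 kcal/mol at ωB97M-V/def2-TZVP and 58.0 kcal/mol at M06-2X/def2-TZVP. The number to be judged is a 58.0 kcal/mol barrier in electronic energy above the minimum at the reactant end of the path at M06-2X/def2-TZVP//B3LYP-D3(BJ)/def2-SVP in the gas phase. On that count, the blind forecast of 38.0 kcal/mol for the barrier in electronic energy above the minimum at the reactant end of the path at M06-2X/def2-TZVP//B3LYP-D3(BJ)/def2-SVP in the gas phase was 20.0 kcal/mol too low.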